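Let us read the groups off the drawing, beginning with the 4-pyridyl member, `c1cc([C@H:2]([CH:6]=[CH2:3])[S:5][C:1]#[N:9])ccn1`. C2 carries three groups that we care about: sulfur S5, the vinyl unit of C6 and C3, and the 4-pyridyl ring. S5 in turn holds the cyano group, C1 triple-bonded to N9. The cyclopentyl member, `C1CCC([C@@H:2]([CH:6]=[CH2:3])[S:5][C:1]#[N:9])C1`, carries a cyclopentyl ring on C2 where the other has its 4-pyridyl ring, and that group is the one change between them.

Now we draw the step itself: `c1cc([C@H:2]([CH:6]=[CH2:3])[S:5][C:1]#[N:9])ccn1>>c1cc(/[CH:2]=[CH:6]/[CH2:3][N:9]=[C:1]=[S:5])ccn1`. N9-C3 forms and S5-C2 breaks. C1-S5 rises to a double bond, C2-C6 rises to a double bond, C1-N9 drops to a double bond, and C6-C3 drops to a single bond. The group we varied sits directly on an atom that loses a bond, and it ends up on a carbon of the new alkene. At the transition state the reacting atoms form a ring of six atoms: C2, C6, C3, N9, C1 and S5.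

What should the group do to the barrier? One would expect charge and radical character to build up at C2 and C3 at the saddle point. The forecaster reasoned that a group able to delocalize this character would stabilize the transition state. It argued that the flat 4-pyridyl ring would do so through conjugation with the forming allylic fragment. The forecaster judged that the saturated cyclopentyl ring could give only weak support. The forecaster expected the 4-pyridyl member to have the lower barrier, and it guessed at the size of the gap.

Unless something else is named, an energy here is an electronic energy at ωB97M-V/def2-TZVP on geometries from B3LYP-D3(BJ)/def2-SVP in the gas phase and a barrier is counted from the reactant at its lowest located minimum. The blind forecast that the 4-pyridyl member would have the lower barrier holds: the barrier in electronic energy above the reactant at its lowest located minimum at ωB97M-V/def2-TZVP//B3LYP-D3(BJ)/def2-SVP in the gas phase for the cyclopentyl member, 24.8 kcal/mol, is higher than that for the 4-pyridyl member, 23.1 kcal/mol. The barrier in electronic energy above the reactant at its lowest located minimum at ωB97M-V/def2-TZVP//B3LYP-D3(BJ)/def2-SVP in the gas phase of the 4-pyridyl member lies 1.7 kcal/mol below that of the cyclopentyl member. On the size of that gap, the blind forecast of 3.0 kcal/mol for the gap by which the 4-pyridyl member would lie below the other, both barriers taken in electronic energy above the reactant at its lowest located minimum at ωB97M-V/def2-TZVP//B3LYP-D3(BJ)/def2-SVP in the gas phase, came out 1.3 kcal/mol too large, which counts as a hit.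

Now we go to the two saddle points and take the bonds one at a time. Bond orders are Wiberg bond orders in the IAO basis, at B3LYP-D3(BJ)/def2-SVP. The group stands on C2. The bond to ask about now is S5-C2, and beside it we write N9-C3 for each member. The 4-pyridyl member shows N9-C3 at 2.24 Å and S5-C2 at 2.64 Å at the transition state of the 4-pyridyl member. The cyclopentyl member shows N9-C3 at 2.18 Å and S5-C2 at 2.66 Å at the transition state of the cyclopentyl member. The two members are about the same in the S5-C2 distance, the mean share of their change in bond order that the two forming and breaking bonds have made and the synchronicity, all at the transition state.

Then we look at the other end of the allyl unit, where N9 meets C3. N9-C3 at the transition state of the cyclopentyl member, 2.18 Å, is shorter than that bond at the transition state of the 4-pyridyl member, 2.24 Å. Now we compare the two bonds inside each member. At the transition state of the 4-pyridyl member, S5-C2 is further along than N9-C3, and S5-C2 is further along than N9-C3 at the transition state of the cyclopentyl member. Where on the path do these saddle points stand? The transition state is central in both members.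

And where does the step end, with the double bond between C2 and C6 and the nitrogen on C3? The reaction energy in electronic energy between the reactant and the product, each at its lowest located minimum at ωB97M-V/def2-TZVP//B3LYP-D3(BJ)/def2-SVP in the gas phase for the 4-pyridyl member, -7.4 kcal/mol, is lower than that for the cyclopentyl member, -4.4 kcal/mol. We can also put the barriers on the board at the level that supplied the geometries. For that level, the barrier in electronic energy above the reactant at its lowest located minimum at B3LYP-D3(BJ)/def2-SVP in the gas phase for the cyclopentyl member, 16.3 kcal/mol, is higher than that for the 4-pyridyl member, 12.7 kcal/mol.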